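The ring of atoms in which the bonds change can be read from the reaction as drawn: `CC(=O)[N-:5]/[N+:2](C)=[N:7]/C(F)F.CC(=O)[C:3]#[CH:9]>>CC(=O)[N:5]1[N:2](C)[N:7](C(F)F)[C:3](C(C)=O)=[CH:9]1`. As drawn, from left to right, this step is a 1,3-dipolar cycloaddition of an azimine to an alkyne.

The azimine `CC(=O)[N-:5]/[N+:2](C)=[N:7]/C(F)F` is an open chain of three nitrogens, N5, N2 and N7, with the formal negative charge on N5 and the formal positive charge on N2. N5 carries an acetyl group, N2 a methyl group and N7 a difluoromethyl group, whose carbon holds two fluorines and one hydrogen. As drawn, N2 and N7 are joined by a double bond, and N5 and N2 by a single bond. The alkyne `[CH:9]#[C:3]C(C)=O` has its triple bond between C3 and C9. C3 carries an acetyl group, with the carbonyl carbon bonded directly to it, and C9 is the terminal carbon, carrying one hydrogen.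

The two ends of the nitrogen chain are the atoms that meet the alkyne. N7 meets C3, and N5 meets C9. N7-C3 forms and N5-C9 forms, so two bonds form in this step. N7-N2 drops to a single bond, and C3-C9 drops to a double bond. N5-N2 is drawn as a single bond on both sides of the arrow. At the saddle point, N5, N2, N7, C3 and C9 form a ring of five atoms.

The product `CC(=O)[C:3]1=[CH:9][N:5](C(C)=O)[N:2](C)[N:7]1C(F)F` is a neutral five-membered ring of three nitrogens and two carbons, with no formal charge left on any nitrogen. Its substituents stay where they stood: the acetyl group on N5, the methyl group on N2, the difluoromethyl group on N7 and the acetyl group on C3. The difluoromethyl group and the acetyl group of C3 therefore stand on neighbouring ring atoms, and the hydrogen on C9 stands beside the acetyl-bearing N5.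

These drawings fix what is joined to what, and they are silent on how far the two new bonds have come at the saddle point. That position belongs to the calculation, which followed the path from the saddle point down to both ends.

How far a bond has come means the share that it has made of its change in Wiberg bond order between the path's two ends; energies are electronic, at B3LYP-D3(BJ)/def2-SVP, in the gas phase, counted from the complex of the two partners. 12.5 kcal/mol is the barrier, -64.3 kcal/mol the reaction energy. At the saddle point N7-C3 measures 2.39 Å (bond order 0.21) and N5-C9 measures 1.98 Å (bond order 0.40). There the two forming bonds have come 28% of their way on the mean; in its class, 158 steps computed alike, the median is 30% and eight of ten lie between 28% and 32%: this step lies at the lower edge of that span, within a point of its end. Up to a reaction energy of -51.5 kcal/mol, their median, these steps make up the more downhill half, with saddle points at a median of 29%; the other half at 30%: within a point of each other: in this class the two halves do not part; this step is of the more downhill half. Three classes computed alike, in the order of their median reaction energies, each with that median and with the median of how far the bonds have come at its saddle points: this step's own class, 158 steps: -51.5 kcal/mol, 30%; 43 steps of the kind a retro-Diels-Alder loss of an alkene from a bicyclooctadiene to an arene: -10.3 kcal/mol, 50%; 333 steps of the kind a cheletropic loss of carbon monoxide from a cyclic ketone to a diene: +28.4 kcal/mol, 58%. Eight of ten or more of the steps of this step's class keep within 2 points of its median; allow for as much on a next step of the class.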